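Which bonds change in `c1c(C)ccc(S(=O)(N/N=C/c2ccc[n:1][n+]2[O-])=O)c1.[CH3:6][Cl:3]>>c1cc(S(=O)(=O)N/N=C/c2[n+]([O-])[n+:1](ccc2)[CH3:6])ccc1C.[Cl-:3]`, what does the transition state look like, and how large is the barrier?

The substrate holds a six-membered ring with two adjacent nitrogens. One of them is N1, which bears no substituent; its ring neighbours are a ring carbon and the other nitrogen, which carries the oxide oxygen and a formal positive charge. The ring carbon on the far side of that oxide-bearing nitrogen holds the side chain, with its carbon-nitrogen double bond and arylsulfonyl group. In the chloromethane, C6 bears three hydrogens and Cl3. One bond forms, N1-C6, and one breaks, C6-Cl3. In the product N1 bears the methyl group and a formal positive charge, and Cl3 is chloride.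

The step is a halide displacement at carbon by a pyridine-type nitrogen.

How long are the two reacting bonds at the transition state, and how much bonding do they keep there? The chloromethane gives the reference, with a C6-Cl3 separation of 1.79 Å at the reactant end of the path. The optimised saddle structure has lengths of 1.79 Å for N1-C6 and 2.45 Å for C6-Cl3 at the saddle point. The product has N1-C6 of length 1.47 Å at the product end of the path.

In what comes next, Wiberg bond orders and charges were taken from GFN2-xTB. The saddle structure carries a bond order of 0.56 for N1-C6 in the transition state beside a bond order of 0.33 for C6-Cl3.

Which partner gives electrons to the other? The substrate has given up charge at the saddle point, and the chloromethane has taken up charge at the transition state.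

How high, then, is the step?

The origin of energies and coordinates is a neural network potential, OrbMol v2. As the convention for energies, numbers mean gas-phase free energy (1 atm, 298 K, Grimme's treatment of low modes), measured from the separate molecules, unless said otherwise. The calculation puts this step at a 51.8 kcal/mol barrier. The barrier rests on a single initial conformer. The potential was trained to match ωB97M-V with def2-TZVPD.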